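The step is `C[C:2](=[CH2:1])/[C:6](Cl)=[CH:9]\[CH3:4]>>C/[C:2]([CH3:1])=[C:6](\Cl)[CH:9]=[CH2:4]`. On the left, C1 is a methylene end, joined by a double bond to C2, and C2 also carries a methyl group. C2 is bonded to C6, which bears the chlorine atom and a double bond to C9. C9 carries one hydrogen and is bonded to C4, a methyl carbon, and H4 is one of the three hydrogens on C4. The atoms C1, C2, C6, C9 and C4 thus form a chain of five carbons, with the chlorine atom on its middle carbon and the two reacting carbons at its ends. Reading across to the right, the H4-C4 bond breaks and the H4-C1 bond forms. C1 is now a methyl group, so C2 carries two of them, and C4 is a methylene end. In the drawing, C2-C1 drops to a single bond and C6-C2 rises to a double bond. Likewise C9-C6 drops to a single bond and C4-C9 rises to a double bond. The chlorine atom stays on C6.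

The step drawn here, read from left to right, is a [1,5]-sigmatropic hydrogen shift.

The saddle point and the minima on both sides were optimised at B3LYP-D3(BJ)/def2-SVP, and every further level is a single point on those geometries. How high is the barrier at the level of the geometry itself? What reaction energy belongs to it? And what does each further level assign to the same structures?

Unless something else is named, barriers are counted from the reactant at its lowest located minimum and given in electronic energy, in the gas phase, at B3LYP-D3(BJ)/def2-SVP. The passage of H4 from C4 to C1 faces a barrier of 34.1 kcal/mol at B3LYP-D3(BJ)/def2-SVP in the gas phase, in electronic energy, above the reactant at its lowest located minimum. The step comes with a -2.5 kcal/mol reaction energy at B3LYP-D3(BJ)/def2-SVP in the gas phase, in electronic energy, between the reactant and the product, each at its lowest located minimum.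

What does the same basis set give under another functional? The saddle point now stands at a barrier of 34.7 kcal/mol at B3LYP/def2-SVP//B3LYP-D3(BJ)/def2-SVP in the gas phase, in electronic energy, above the reactant at its lowest located minimum. The step at that level comes with a -2.7 kcal/mol reaction energy at B3LYP/def2-SVP//B3LYP-D3(BJ)/def2-SVP in the gas phase, in electronic energy, between the reactant and the product, each at its lowest located minimum. In electronic energy in the gas phase, the change from B3LYP-D3(BJ)/def2-SVP to B3LYP/def2-SVP//B3LYP-D3(BJ)/def2-SVP moves the barrier, counted from the reactant at its lowest located minimum, by 0.6 kcal/mol: the two values count as about the same.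

The next level brings both another functional and another basis set. Its single points place the saddle point at a barrier of 38.0 kcal/mol at M06-2X/6-311+G(d,p)//B3LYP-D3(BJ)/def2-SVP in the gas phase, in electronic energy, above the reactant at its lowest located minimum. The two minima differ by a -1.0 kcal/mol reaction energy at M06-2X/6-311+G(d,p)//B3LYP-D3(BJ)/def2-SVP in the gas phase, in electronic energy, between the reactant and the product, each at its lowest located minimum. In electronic energy in the gas phase, the change from B3LYP-D3(BJ)/def2-SVP to M06-2X/6-311+G(d,p)//B3LYP-D3(BJ)/def2-SVP raises the barrier, counted from the reactant at its lowest located minimum, by 3.9 kcal/mol.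

What comes of that basis set under a further functional? The answer for the saddle point is a barrier of 38.0 kcal/mol at ωB97X-D/6-311+G(d,p)//B3LYP-D3(BJ)/def2-SVP in the gas phase, in electronic energy, above the reactant at its lowest located minimum. The minima on both sides yield a -0.5 kcal/mol reaction energy at ωB97X-D/6-311+G(d,p)//B3LYP-D3(BJ)/def2-SVP in the gas phase, in electronic energy, between the reactant and the product, each at its lowest located minimum. In electronic energy in the gas phase, the change from B3LYP-D3(BJ)/def2-SVP to ωB97X-D/6-311+G(d,p)//B3LYP-D3(BJ)/def2-SVP raises the barrier, counted from the reactant at its lowest located minimum, by 3.9 kcal/mol.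

One basis set remains, used with that same functional. The saddle point stands at a barrier of 38.0 kcal/mol at ωB97X-D/def2-TZVP//B3LYP-D3(BJ)/def2-SVP in the gas phase, in electronic energy, above the reactant at its lowest located minimum. The step comes with a -0.9 kcal/mol reaction energy at ωB97X-D/def2-TZVP//B3LYP-D3(BJ)/def2-SVP in the gas phase, in electronic energy, between the reactant and the product, each at its lowest located minimum. In electronic energy in the gas phase, the change from B3LYP-D3(BJ)/def2-SVP to ωB97X-D/def2-TZVP//B3LYP-D3(BJ)/def2-SVP raises the barrier, counted from the reactant at its lowest located minimum, by 3.9 kcal/mol.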